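The ring of atoms in which the bonds change has five members at the transition state, and the reaction as drawn is `Br[C:2]#[N+:6][O-:3].COC(=O)[C:1](Cl)=[CH2:4]>>COC(=O)[C@:1]1(Cl)[C:2](Br)=[N:6][O:3][CH2:4]1`. Those five are C2, N6 and O3 from one partner and C1 and C4 from the other. I read the first partner, `[O-:3][N+:6]#[C:2]Br`, as bromonitrile oxide: bromine on C2, a triple bond from C2 to N6, then O3 on N6, with a plus charge drawn on N6 and a minus charge on O3. The second partner, `[CH2:4]=[C:1](Cl)C(=O)OC`, is an acrylate ester. Its carbon-carbon double bond runs from C1, which carries the chlorine and the ester group, to C4, a methylene end.

The ends of each partner are what I look at when I draw the ring. The nitrile oxide offers C2 at its carbon end and O3 at its oxygen end; the alkene offers C1 and C4. In the product, `COC(=O)[C@@:1]1(Cl)[CH2:4][O:3][N:6]=[C:2]1Br`, C2 is bonded to C1 and O3 is bonded to C4. So the carbon end meets the carbon that carries the chlorine and the ester group, and the oxygen meets the methylene.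

Two bonds form, C2-C1 and O3-C4, and they close a five-membered ring in the drawn product, made up of C1, C2, N6, O3 and C4. Every atom of both partners ends up in that product: the bromine stays on C2, the chlorine and the ester group stay on C1. C2-N6 drops to a double bond, which leaves a carbon-nitrogen double bond in the ring with bromine on its carbon. C1-C4 drops to a single bond. C1 ends with four different groups: the chlorine, the ester group, C2 and C4. The plus and minus drawn on N6 and O3 are gone from the product.

How high is the saddle point of this step?

Each number in a solvent rests on single points at the gas-phase geometries, in electronic energy at B3LYP-D3(BJ)/def2-SVP, and is set against the gas phase; the barrier is counted from the complex of the two partners; up to 0.5 kcal/mol counts as about the same. The calculation finds a barrier of 12.3 kcal/mol in the gas phase. With the conductor-like model, acetonitrile raises the barrier by 1.1 kcal/mol; toluene raises it by 0.6 kcal/mol. With SMD, acetonitrile raises the barrier by 0.6 kcal/mol; toluene raises it by 0.5 kcal/mol: the second counts as about the same as in the gas phase. Which of the two continuum models is used, the conductor-like one or SMD, moves the barrier by no more than 0.5 kcal/mol for either solvent. By charge is meant the IAO charge. The labelled atoms are C1 and C4 of the alkene and C2, N6 and O3 of the nitrile oxide; at them C2-C1 and O3-C4 form, C2-N6 drops to a double bond and C1-C4 drops to a single bond. The labelled atoms bear 0.28 e less charge, whatever its sign, at the transition state than at the reactant end of the path. In every 100 of the 7,221 steps computed alike whose labelled atoms bear over 0.10 e less charge, signs aside, at the transition state, acetonitrile in the conductor-like model lowers the barrier in 31, raises it in 32 and leaves it about the same in 37: this step belongs to the 32 with the higher barrier; in SMD acetonitrile raises this step's barrier.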